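How does the open chain in this reaction close to a ring, and where on the path does its barrier stand?

Let us start at the reactant end of the path, with the open chain itself: `C[C:2]#[N+:5][N-:1]/[CH:8]=[N:6]/C1OCCO1`. Walk along it atom by atom. C2 carries a methyl group and is joined by a triple bond to N5, which bears a formal positive charge. N5 is bonded to N1, which bears a formal negative charge. N1 is singly bonded to C8, the carbon with one hydrogen, and C8 is joined by a double bond to N6. N6 in turn carries the carbon of the ring with two oxygen atoms. So the two ends of this chain are C2 and N6, and nothing joins them yet.

Now put both sides next to each other: `C[C:2]#[N+:5][N-:1]/[CH:8]=[N:6]/C1OCCO1>>C[c:2]1[n:5][n:1][cH:8][n:6]1C1OCCO1`. As drawn, from left to right, this step is a ring closure of an N-imidoyl nitrile imine to a 4H-1,2,4-triazole. The product as drawn holds a five-membered ring with three nitrogen atoms, and the five-membered ring with two oxygen atoms is the same on both sides. The two formal charges of the reactant are gone in the product. One bond is drawn as new: C2-N6 forms and closes the ring.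

By bond order is meant the Wiberg bond order in the IAO basis, by charge the IAO charge. Three further bonds deserve a look in the drawing: N1-C8, single in the reactant, C8-N6, double in the reactant, and C2-N5, triple in the reactant, are all ring bonds in the product.

Now we walk along the path. Energies are given in electronic energy at B3LYP-D3(BJ)/def2-SVP in the gas phase and a barrier is counted from the minimum at the reactant end of the path, unless something else is named. The path runs in one stage.

Where does the transition state lie? 13% of the stretch of the path in which the bonds change lies before the transition state. And how far has the forming bond C2-N6 come there? Early or late is judged here by the bond order: the forming bond has come 10% of its way at the transition state (early under 40%, late over 60%), which makes it early; the place on the way, in per cent of the stretch, is a second measure. How high does the path stand at that point? The calculation gives a barrier of 5.4 kcal/mol in electronic energy above the minimum at the reactant end of the path at B3LYP-D3(BJ)/def2-SVP in the gas phase. Right beside it stands a barrier of 3.8 kcal/mol in electronic energy above the minimum at the reactant end of the path at ωB97M-V/def2-TZVP//B3LYP-D3(BJ)/def2-SVP in the gas phase.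

Keep your eye on C2 and N6: 25% into the stretch of the path in which the bonds change, the electronic energy at B3LYP-D3(BJ)/def2-SVP in the gas phase stands at 5.1 kcal/mol above the minimum at the reactant end of the path; C2-N6 is 2.34 Å long (bond order 0.25). At which point of the stretch has the new bond changed by half? C2-N6 is half changed at 57% of the stretch of the path in which the bonds change. Stay with C2-N6: 99% into the stretch of the path in which the bonds change, the electronic energy at B3LYP-D3(BJ)/def2-SVP in the gas phase stands at 32.5 kcal/mol below the minimum at the reactant end of the path; C2-N6 is 1.48 Å long (bond order 1.12). The path goes on beyond the point at 99% of that stretch: the energy there is still 19.3 kcal/mol above the minimum at the product end of the path. The calculation finds a -51.8 kcal/mol reaction energy in electronic energy between the minima at the two ends of the path at B3LYP-D3(BJ)/def2-SVP in the gas phase.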